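Two bonds have to be made in `CCC(=O)/[CH:6]=[CH:3]/[CH:1]=[CH:2]/COC[CH:7]=[CH2:5]>>CCC(=O)[C@H:6]1[CH2:5][C@H:7]2COC[C@H:2]2[CH:1]=[CH:3]1`: C2-C7 forms and C6-C5 forms. Nothing has to break outright. C2-C1, C3-C6 and C7-C5 each drop to a single bond, and C1-C3 rises to a double bond. As drawn, from left to right, this step is an intramolecular Diels-Alder reaction. The product as drawn carries a six-membered carbon ring fused to a five-membered ring that holds the ether oxygen.

Anyone planning to use this ring closure has three plain questions. How high is the barrier? How much energy separates the two ends of the step? And how much do those two numbers depend on the level chosen?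

The saddle point and the minima on both sides were optimised at B3LYP-D3(BJ)/def2-SVP, in gas phase. The optimised saddle point is cis at the ring fusion. It is also s-cis, with the oxygen of the carbonyl group on C6 on the same side of its bond to C6 as the double bond C3-C6.

Now for the energies. Barriers are counted from the reactant at its lowest located minimum; unless something else is named they are given in electronic energy, in the gas phase, at B3LYP-D3(BJ)/def2-SVP. For the climb to the saddle point, the calculation finds a 21.0 kcal/mol barrier in electronic energy above the reactant at its lowest located minimum at B3LYP-D3(BJ)/def2-SVP in the gas phase. Between the two ends of the step stands a reaction energy of -31.8 kcal/mol in electronic energy between the separate, relaxed molecules of the two sides at B3LYP-D3(BJ)/def2-SVP in the gas phase.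

Every other level is a single point on those optimised structures. What does B3LYP/6-31G(d) make of the step? The climb there is a 27.6 kcal/mol barrier in electronic energy above the reactant at its lowest located minimum at B3LYP/6-31G(d)//B3LYP-D3(BJ)/def2-SVP in the gas phase. The two ends come out with a reaction energy of -24.2 kcal/mol in electronic energy between the separate, relaxed molecules of the two sides at B3LYP/6-31G(d)//B3LYP-D3(BJ)/def2-SVP in the gas phase. In direct terms, set against B3LYP-D3(BJ)/def2-SVP, B3LYP/6-31G(d)//B3LYP-D3(BJ)/def2-SVP raises the barrier, counted from the reactant at its lowest located minimum, by 6.6 kcal/mol, both in electronic energy in the gas phase.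

What about M06-2X/6-311+G(d,p)? Its computed climb is a 23.9 kcal/mol barrier in electronic energy above the reactant at its lowest located minimum at M06-2X/6-311+G(d,p)//B3LYP-D3(BJ)/def2-SVP in the gas phase. For the whole step it has a reaction energy of -34.8 kcal/mol in electronic energy between the separate, relaxed molecules of the two sides at M06-2X/6-311+G(d,p)//B3LYP-D3(BJ)/def2-SVP in the gas phase. Placed beside the starting level, set against B3LYP-D3(BJ)/def2-SVP, M06-2X/6-311+G(d,p)//B3LYP-D3(BJ)/def2-SVP raises the barrier, counted from the reactant at its lowest located minimum, by 2.9 kcal/mol, both in electronic energy in the gas phase.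

Three levels remain, and they share one functional across three basis sets. Take ωB97X-D/def2-SVP to begin with, which gives a 24.4 kcal/mol barrier in electronic energy above the reactant at its lowest located minimum at ωB97X-D/def2-SVP//B3LYP-D3(BJ)/def2-SVP in the gas phase. The step as a whole stands at a reaction energy of -41.2 kcal/mol in electronic energy between the separate, relaxed molecules of the two sides at ωB97X-D/def2-SVP//B3LYP-D3(BJ)/def2-SVP in the gas phase. For this pair, set against B3LYP-D3(BJ)/def2-SVP, ωB97X-D/def2-SVP//B3LYP-D3(BJ)/def2-SVP raises the barrier, counted from the reactant at its lowest located minimum, by 3.4 kcal/mol, both in electronic energy in the gas phase.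

Then comes ωB97X-D/6-311+G(d,p), with a 25.9 kcal/mol barrier in electronic energy above the reactant at its lowest located minimum at ωB97X-D/6-311+G(d,p)//B3LYP-D3(BJ)/def2-SVP in the gas phase. Its figure for the two ends is a reaction energy of -36.5 kcal/mol in electronic energy between the separate, relaxed molecules of the two sides at ωB97X-D/6-311+G(d,p)//B3LYP-D3(BJ)/def2-SVP in the gas phase. Here, set against B3LYP-D3(BJ)/def2-SVP, ωB97X-D/6-311+G(d,p)//B3LYP-D3(BJ)/def2-SVP raises the barrier, counted from the reactant at its lowest located minimum, by 4.9 kcal/mol, both in electronic energy in the gas phase.

The last basis set gives ωB97X-D/def2-TZVP, and the calculation there has a 26.8 kcal/mol barrier in electronic energy above the reactant at its lowest located minimum at ωB97X-D/def2-TZVP//B3LYP-D3(BJ)/def2-SVP in the gas phase. The step itself comes to a reaction energy of -35.2 kcal/mol in electronic energy between the separate, relaxed molecules of the two sides at ωB97X-D/def2-TZVP//B3LYP-D3(BJ)/def2-SVP in the gas phase. For this final pair, set against B3LYP-D3(BJ)/def2-SVP, ωB97X-D/def2-TZVP//B3LYP-D3(BJ)/def2-SVP raises the barrier, counted from the reactant at its lowest located minimum, by 5.8 kcal/mol, both in electronic energy in the gas phase.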